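`C[C@H:2]1[CH2:8][C:9](c2ccccc2F)=[N:7]1`

A methyl group and one hydrogen sit on C2, and a phenyl ring sits on C9, with a fluorine on the ring carbon ortho to the point of attachment. C8, next to both C2 and C9, is a methylene carrying two hydrogens, and N7 carries no substituent. These four atoms make up the ring of the reactant, `C[C@H:2]1[CH2:8][C:9](c2ccccc2F)=[N:7]1`, a four-membered cyclic imine. Going round the ring, C2 is bonded to N7 and to C8, C8 is bonded to C9, and C9 is joined back to N7 by the one double bond of the ring. C2 is the stereocentre of the molecule. The reaction is an isomerisation, written with its labels as `C[C@H:2]1[CH2:8][C:9](c2ccccc2F)=[N:7]1>>C/[CH:2]=[N:7]\[C:9](c1ccccc1F)=[CH2:8]`. The ring opens as C8-C2 breaks, and this is the one bond lost; no bond forms between atoms that were apart. In the same step, C9-N7 drops to a single bond, C8-C9 rises to a double bond and N7-C2 rises to a double bond. The four atoms remain linked as an open chain running C8, C9, N7, C2, and the product is `C/[CH:2]=[N:7]\[C:9](c1ccccc1F)=[CH2:8]`, with two double bonds joined through the nitrogen. The methyl group and the hydrogen stay on C2, which is now a trigonal carbon at one end of the carbon-nitrogen double bond and no longer a stereocentre. The fluorophenyl group stays on C9, its fluorine still ortho, and C9 is now the inner carbon of the carbon-carbon double bond. C8 is the terminal methylene of the chain, still with its two hydrogens. As drawn, the methyl group on C2 and the C9 substituent on N7 stand on the same side of the carbon-nitrogen double bond.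

This reaction's class has a card, which rests on 35 reactions of our own computing; each is, as drawn, a four-electron ring opening of a 1-azetine, and has a path that joins its two ends; all of them are computed here along the path that forms the new stereogenic double bond in the (Z) form, start from a 2-methoxy-1-azetine with a group at position 4, a 2-phenyl-1-azetine with a group at position 4, a 4-methyl-1-azetine with a group at position 2 or a 1-azetine with a group at position 3, and have 11 to 15 non-hydrogen atoms in all. At ωB97M-V/def2-TZVP//B3LYP-D3(BJ)/def2-SVP in the gas phase, all energies are electronic; a barrier counts from the minimum at the reactant end of the path. From 37.4 kcal/mol to 43.8 kcal/mol run the middle eight tenths of the card's barriers; the median of all is 41.9 kcal/mol. The card's test on itself: each member is left out in turn and given the median of the others; the mean absolute error is 1.8 kcal/mol, and 69% of the estimates lie within two kcal/mol. The card's estimate for this reaction, made without it, comes to 41.8 kcal/mol. The calculation gives a barrier of 42.4 kcal/mol. Against the card's middle eight tenths this barrier lies inside the span. The estimate is 0.6 kcal/mol too low; this miss is smaller than the card's mean error, 1.8 kcal/mol. At the saddle point, C8-C2 measures 2.15 Å to 2.23 Å in eight of ten of the card's reactions, 2.16 Å by the card's estimate and 2.16 Å in the calculation. By how far its bonds have changed, this is a central transition state.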